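`C=C[C:6]#[N+:4][O-:1].CO[C@@H](C)[CH:5]=[O:3]`

What has to happen between these two molecules, and how much does the barrier of the step depend on the calculation behind it?

Start with the bonds: C6-O3 and O1-C5 have to be made, in this reaction, `C=C[C:6]#[N+:4][O-:1].CO[C@@H](C)[CH:5]=[O:3]>>C=C[C:6]1=[N:4][O:1][C@H:5]([C@H](C)OC)[O:3]1`. No bond breaks as drawn.

As drawn, from left to right, this step is a 1,3-dipolar cycloaddition of a nitrile oxide to a carbonyl group.

The nitrile oxide is `C=C[C:6]#[N+:4][O-:1]`. Its reacting part is a chain of three atoms: C6 is triple-bonded to N4, and N4 is bonded to O1. N4 carries a positive formal charge and O1 a negative one. C6 also bears a vinyl group, which is drawn the same on both sides of the reaction.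

The carbonyl partner is `CO[C@@H](C)[CH:5]=[O:3]`, an aldehyde. Its C5 is double-bonded to O3 and bears one hydrogen. The remaining bond at C5 goes to a stereocentre that carries a methyl group, a methoxy group and a hydrogen.

The two ends of the chain each meet one atom of the carbonyl group: C6 bonds to O3, and O1 bonds to C5. C6-N4 drops to a double bond, and O3-C5 drops to a single bond.

The product, `C=C[C:6]1=[N:4][O:1][C@H:5]([C@H](C)OC)[O:3]1`, has a new five-membered ring made of C6, N4, O1, C5 and O3. C6 now bears O3, the vinyl group and a double bond to N4. C5 now bears O1, O3, its hydrogen and the side chain, and is a new stereocentre, drawn with one configuration. N4 and O1 carry no formal charge.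

Both barriers are electronic energies in the gas phase, counted from the separated molecules, on geometries from B3LYP-D3(BJ)/def2-SVP.

+2.9 kcal/mol: by so much this step's barrier moves from B3LYP-D3(BJ)/def2-SVP, 7.8 kcal/mol, to B3LYP-D3(BJ)/def2-TZVP, 10.7 kcal/mol.

In its class, 47 steps computed alike, the same change comes to +2.7 kcal/mol in the median and to between +1.5 kcal/mol and +3.6 kcal/mol in eight of ten: this step lies inside that span.

Add the class's median to a barrier at B3LYP-D3(BJ)/def2-SVP: in eight of ten or more of these steps the sum lay within 1.2 kcal/mol of the barrier at B3LYP-D3(BJ)/def2-TZVP; on a next step of the class allow for as much.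

On this step itself 7.8 kcal/mol with the median added gives 10.5 kcal/mol, 0.2 kcal/mol from the 10.7 kcal/mol at B3LYP-D3(BJ)/def2-TZVP: within that allowance; with nothing added the two barriers lie 2.9 kcal/mol apart; this step is itself among the 47 steps counted.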